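In `C/[N:4]=[N+:3](\C)[N-:1]C.C/[CH:9]=[CH:5]\C>>C[N:4]1[N:3](C)[N:1](C)[C@@H:5](C)[C@H:9]1C`, the bonds to be made are N4-C9 and N1-C5; N4-N3 drops to a single bond, and C9-C5 drops to a single bond. The step drawn here, read from left to right, is a 1,3-dipolar cycloaddition of an azimine to an alkene. The azimine is an open chain of three nitrogen atoms, each of which carries one methyl group. N4 is joined to N3 by the double bond, N3 bears the formal positive charge, and N1 bears the formal negative charge. The alkene is drawn cis, with one methyl group and one hydrogen on each of C9 and C5. The terminal nitrogen N4 meets C9, and the terminal nitrogen N1 meets C5. The product is a saturated ring of five atoms, running N4, N3, N1, C5, C9, and it carries no formal charge. Its three nitrogen atoms keep their methyl groups, and C5 and C9 are stereocentres whose methyl groups stand cis to each other. The transition state is the exo one, and at that saddle point the reacting atoms form a ring of five atoms. A solvent model enters by single points alone, on the geometries optimised in the gas phase; a barrier is counted from the separated molecules; barriers are told in electronic energy, at B3LYP-D3(BJ)/def2-SVP. For this step a barrier of 20.2 kcal/mol in the gas phase stands beside one of 20.6 kcal/mol in a conductor-like polarizable continuum model of acetonitrile; that makes a shift of +0.4 kcal/mol. Looking at all 203 counted steps of this class, this change of medium moves the barrier by +4.1 kcal/mol in the median; +1.7 kcal/mol to +6.3 kcal/mol covers eight of ten steps; this step is one of the counted; it lies below that span. Turning to a further step of this class, the barrier in the gas phase plus 4.1 kcal/mol serves as the estimate of the one in the conductor-like model of acetonitrile; the margin on that is 2.4 kcal/mol, the span's greatest distance from the median; the margin takes up the spread of the shift: how near a continuum model comes to a real solvent is another matter; more than half of the median shift is margin here (2.4 kcal/mol of 4.1 kcal/mol): the direction carries to a further step, the size much less so. With this step's own numbers the rule reads 20.2 kcal/mol plus 4.1 kcal/mol, or 24.3 kcal/mol; in the conductor-like model of acetonitrile the calculation finds 20.6 kcal/mol, a distance of 3.7 kcal/mol, outside the margin; with nothing added the gap would be 0.4 kcal/mol: on this step the rule does worse than leaving the barrier as it is.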